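`CC(=O)/[CH:4]=[N+:9](/C)[O-:3].N#CC[C:1]#[CH:2]>>CC(=O)[C@@H:4]1[N:9](C)[O:3][C:1](CC#N)=[CH:2]1`

`CC(=O)/[CH:4]=[N+:9](/C)[O-:3].c1cc([C:1]#[CH:2])ccn1>>CC(=O)[C@H:4]1[N:9](C)[O:3][C:1](c2ccncc2)=[CH:2]1`

The two reactions shown share their class: either one, taken from left to right as drawn, is a 1,3-dipolar cycloaddition of a nitrone to an alkyne.

The single change between the two structures is the group on C1: the cyanomethyl member carries a cyanomethyl group there, the 4-pyridyl member a 4-pyridyl group. On the left-hand side of each reaction stand two molecules. One is the nitrone, identical in the two members: C4 bears a hydrogen and an acetyl group and is double-bonded to N9, which bears a methyl group and O3, with a formal positive charge on N9 and a formal negative charge on O3. The other is the terminal alkyne, in which C2 bears a hydrogen and is triple-bonded to C1. On the right-hand side of each reaction stands one neutral molecule, a five-membered ring of C4, N9, O3, C1 and C2. It has two bonds that the left-hand side lacks, C4-C2 and O3-C1. C4-N9 drops to a single bond, and C2-C1, triple on the left-hand side, is a double bond on the right-hand side; the formal charges on N9 and O3 are gone. The changed group sits directly on C1 on both sides: on the left-hand side on an alkyne carbon, on the right-hand side on the ring carbon bonded to O3 and C2. The cyanomethyl member attaches it through its methylene carbon, with the cyano group on that carbon; the 4-pyridyl member attaches it through the ring carbon opposite the pyridine nitrogen.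

Right-hand side less left-hand side, taken between the separate, relaxed molecules of the two sides: that is either member's reaction energy; lower means further towards the negative; at 1.0 kcal/mol or less apart, two reaction energies are too close to call; neither the kind of energy nor the medium changes: each number is an electronic reaction energy in the gas phase; the four numbers rest on the structures optimised at B3LYP-D3(BJ)/def2-SVP.

At B3LYP/def2-SVP the cyanomethyl member shows a reaction energy of -43.3 kcal/mol, the 4-pyridyl member one of -41.0 kcal/mol: the cyanomethyl member is lower in reaction energy by 2.3 kcal/mol.

At B3LYP-D3(BJ)/def2-SVP, -50.0 kcal/mol is computed as the reaction energy of the cyanomethyl member, -48.3 kcal/mol as that of the 4-pyridyl member, so that the cyanomethyl member lies 1.7 kcal/mol lower.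

The difference, the 4-pyridyl member's reaction energy less the cyanomethyl member's, is what a formal exchange would cost or give: the 4-pyridyl member's reaction forwards together with the cyanomethyl member's backwards.

The cyanomethyl member's reaction energy shifts by -6.7 kcal/mol between B3LYP/def2-SVP and B3LYP-D3(BJ)/def2-SVP; the 4-pyridyl member's shifts by -7.3 kcal/mol; the difference was +2.3 kcal/mol and becomes +1.7 kcal/mol: a change of 0.6 kcal/mol.

The count for this class covers 301 pairs built from 307 reactions: 0.6 kcal/mol is the median size of a difference's change, 6.6 kcal/mol that of a reaction energy's shift; in eight pairs out of ten the change is 1.3 kcal/mol or less; ranking is possible at B3LYP/def2-SVP for 211 pairs: at B3LYP-D3(BJ)/def2-SVP the ranking comes out the same in 178, opposite in none, too close to call in 33; this pair was itself counted.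

For a pair of the class that was not counted, carry the difference at B3LYP/def2-SVP over unchanged; eight times out of ten the difference at B3LYP-D3(BJ)/def2-SVP lies within 1.3 kcal/mol of that; the ranking is kept in 178 of 211 ranked pairs; the 0.6 kcal/mol of a difference compares with 6.6 kcal/mol for a reaction energy on its own: at least double; the 1.3 kcal/mol reflects how the differences scatter, not how accurate either level is.

The rule, applied to this pair, misses by 0.6 kcal/mol, within the 1.3 kcal/mol allowed; the cyanomethyl member stays the lower member, at B3LYP/def2-SVP and at B3LYP-D3(BJ)/def2-SVP.

How often such an estimate holds was counted on some computed cases of the class; for further cases it may hold less often.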